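Begin with what the forecaster could see, and what it could not. It saw the structures, the bonds that change, the level and the medium of the calculation. It saw none of the calculation's numbers. You now sit in the same seat, so look at the step on the board: `COC(=O)c1ccc([C:1]2=[CH:8][CH2:7][S:6][CH:2]=[CH:4]2)cc1>>COC(=O)c1ccc(/[C:1]([CH:8]=[CH2:7])=[CH:4]/[CH:2]=[S:6])cc1`.

The step drawn here, read from left to right, is a six-electron ring opening of a 2H-thiopyran, in which the bond from sulfur to the saturated ring carbon breaks, to an open-chain thiocarbonyl compound with a cis middle double bond.

What can you read off the drawing? The reactant carries a six-membered ring that holds one sulfur atom. Walk round it: S6, C7, C8, C1, C4, C2, and back to S6. C7 is the saturated carbon, and C1 bears the benzene ring with the methyl ester in the para position. On the product side, S6-C7 breaks. S6-C2 rises to a double bond. C7-C8 rises to a double bond, and so does C1-C4. C8-C1 drops to a single bond, and C4-C2 drops to a single bond.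

What did the forecaster make of this? The forecaster reasoned that a long, weak sulfur-carbon single bond would stretch easily. It reasoned that the carbon-sulfur double bond of the open chain would be weak as well. The forecaster concluded that the open chain should sit clearly above the ring in energy. The forecaster inferred that the transition state should lie late and look like the open chain. The forecaster guessed a value for the barrier from these points and expected S6-C7 to be stretched past a normal bonded length at the transition state.

Now turn to the calculation, and take its convention for energies: what follows is electronic energy at ωB97M-V/def2-TZVP on geometries from B3LYP-D3(BJ)/def2-SVP in the gas phase wherever nothing else is named, with each barrier counted from the reactant at its lowest located minimum. Does anything lie between the two ends of the step? The path has a single stage.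

How high is the climb? The calculation gives a 31.0 kcal/mol barrier in electronic energy above the reactant at its lowest located minimum at ωB97M-V/def2-TZVP//B3LYP-D3(BJ)/def2-SVP in the gas phase. The blind forecast of 32.0 kcal/mol for the barrier in electronic energy above the reactant at its lowest located minimum at ωB97M-V/def2-TZVP//B3LYP-D3(BJ)/def2-SVP in the gas phase came out 1.0 kcal/mol too high, which counts as a hit. For the step as a whole, you have a reaction energy of 19.8 kcal/mol in electronic energy between the separate, relaxed molecules of the two sides at ωB97M-V/def2-TZVP//B3LYP-D3(BJ)/def2-SVP in the gas phase.

How long is the breaking bond? The optimised structures have S6-C7 at 1.84 Å at the reactant end of the path and S6-C7 at 2.62 Å at the transition state. The forecast of 2.45 Å for S6-C7 came out 0.17 Å too short.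

Next come the electrons, and you need one definition for them: by bond order is meant the Wiberg bond order in the IAO basis, by charge the IAO charge, at B3LYP-D3(BJ)/def2-SVP. Take the two atoms of the breaking bond. S6 shows a charge of 0.19 e on S6 at the reactant end of the path and a charge of -0.03 e on S6 at the transition state. C7 shows a charge of -0.32 e on C7 at the reactant end of the path and a charge of -0.21 e on C7 at the transition state.

How far has each bond come at the top of the climb? The structure there carries a bond order of 0.29 for S6-C7, and S6-C7 has made 77% of its change in bond order. At the two ends of the chain you find a bond order of 1.60 for S6-C2 and a bond order of 1.61 for C7-C8. Along its middle stand a bond order of 1.41 for C1-C4, a bond order of 1.25 for C8-C1 and a bond order of 1.35 for C4-C2.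

Now the look of the transition state. The blind forecast that the transition state would be late holds: this is a late transition state.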